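Question: for the step `[CH:6]#[N+:1][NH-:5].C[Si](C)(C)[C:7](C)=[CH2:8]>>C[Si](C)(C)[C@@:7]1(C)[CH:6]=[N:1][NH:5][CH2:8]1`, which bonds change between which atoms, how high is the barrier, and where does this step stand among its class?

The alkene `[CH2:8]=[C:7](C)[Si](C)(C)C` carries two groups on C7, a trimethylsilyl group and a methyl group, while C8 at the other end of the double bond is a methylene end with two hydrogens and no substituent. The nitrile imine `[CH:6]#[N+:1][NH-:5]` is a chain of three heavy atoms, C6, N1 and N5. C6 carries one hydrogen and is drawn with a triple bond to N1. N1 has the formal positive charge and carries no hydrogen. N5 has the formal negative charge and carries one hydrogen. Neither end of this chain bears any group beyond its hydrogen.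

The step drawn here, read from left to right, is a 1,3-dipolar cycloaddition of a nitrile imine to an alkene.

Two bonds form: C6-C7 joins the carbon end of the nitrile imine to the silicon-bearing carbon of the alkene, and N5-C8 joins the nitrogen end to the methylene end. C6-N1, a triple bond as drawn in the reactant, is a double bond as drawn in the product. C7-C8 drops to a single bond. N1-N5 is drawn as a single bond on both sides. Every pair of atoms joined in the reactants stays joined, and the formal charges on N1 and N5 are gone as drawn. The product `C[C@:7]1([Si](C)(C)C)[CH:6]=[N:1][NH:5][CH2:8]1` is a neutral five-membered ring of C6, N1, N5, C8 and C7. In it, C7 bears the trimethylsilyl group, the methyl group and two ring bonds, and is drawn with a defined configuration.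

The geometries come from B3LYP-D3(BJ)/def2-SVP; the barriers, electronic energies in the gas phase, count from the separated molecules. This step's barrier reads 4.2 kcal/mol at B3LYP-D3(BJ)/def2-SVP and 7.7 kcal/mol at ωB97M-V/def2-TZVP, a move by +3.5 kcal/mol. Among the 173 steps of its class computed alike the median move is +3.7 kcal/mol; between +3.0 kcal/mol and +5.3 kcal/mol lie eight of ten: this step lies inside that span. The barrier at B3LYP-D3(BJ)/def2-SVP with the class's median added came within 1.6 kcal/mol of the barrier at ωB97M-V/def2-TZVP in eight of ten or more of these steps: allow for as much on a next step of the class. Tried on this step: 7.9 kcal/mol expected, 7.7 kcal/mol found at ωB97M-V/def2-TZVP: off by 0.2 kcal/mol, inside the allowance.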